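A: Take `c1cncc([C@H:7]2[N:2]=[CH:4][CH2:3]2)c1>>c1cncc(/[CH:7]=[N:2]/[CH:4]=[CH2:3])c1`. C3-C7 has to break, and it is the one bond that is lost; no new pair of atoms becomes bonded.

B: And the other three changes?

A: C3-C4 rises to a double bond, N2-C7 rises to a double bond, and C4-N2 drops to a single bond.

B: Read me the reactant atom by atom.

A: `c1cncc([C@H:7]2[N:2]=[CH:4][CH2:3]2)c1` is a four-membered ring of C3, C4, N2 and C7. C3 is the methylene carbon between C4 and C7. C4 bears one hydrogen and is doubly bonded to N2. C7 bears one hydrogen and the pyridine ring, and it is a stereocentre.

B: Where does the pyridine ring stand in the product?

A: Still on C7. `c1cncc(/[CH:7]=[N:2]/[CH:4]=[CH2:3])c1` is an open chain running C3, C4, N2, C7, with a methylene end at C3 and the pyridine ring on C7.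

B: Does any hydrogen move?

A: None does. C3 keeps two, and C4 and C7 keep one each.

B: How do the double bonds count up on each side?

A: The ring carries one, at C4-N2. The chain carries two, with C4-N2 as the single bond between them.

B: And the stereocentre?

A: C7 is a stereocentre in the reactant alone; in the product it is a doubly bonded carbon.

B: What about the pyridine ring itself?

A: It is drawn alike on both sides, and none of the four changing bonds lies in it.

B: How high is the barrier to opening this ring?

A: Energies are electronic, at B3LYP-D3(BJ)/def2-SVP; the barrier is counted from the minimum at the reactant end of the path; each number in a solvent rests on single points at the gas-phase geometries and is set against the gas phase; 0.5 kcal/mol or less counts as about the same.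

B: In the calculation the ring opening has a barrier of 26.2 kcal/mol in the gas phase.

A: In the conductor-like model acetonitrile raises the barrier by 0.5 kcal/mol and toluene raises it by 0.2 kcal/mol: both count as about the same as in the gas phase.

B: In SMD acetonitrile raises the barrier by 1.4 kcal/mol and toluene raises it by 1.0 kcal/mol.

A: Between the conductor-like model and SMD the barrier differs most for acetonitrile: by 0.9 kcal/mol, SMD's being the higher.

B: The charges are IAO charges.

A: The labelled atoms are C3, C4, N2 and C7 as drawn: C3-C7 breaks, C3-C4 and N2-C7 rise to double bonds, and C4-N2 drops to a single bond.

B: Signs aside, the labelled atoms bear about as much charge at the transition state as at the reactant end of the path. Take 100 steps computed alike whose labelled atoms bear about as much charge, signs aside, at the transition state: acetonitrile in the conductor-like model lowers the barrier in 51 of them, leaves it about the same in 33 and raises it in 16; this step is among the 33 with about the same barrier; in SMD acetonitrile raises this step's barrier.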